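`C/[C:4](C1OCCO1)=[S+:2]\[O-:7].FC(F)(F)[CH:6]=[CH2:5]`

Read from the structures, a methyl group and a dioxolane ring sit on C4, and a trifluoromethyl group sits on C6, in the reaction `C/[C:4](C1OCCO1)=[S+:2]\[O-:7].FC(F)(F)[CH:6]=[CH2:5]>>C[C@@:4]1(C2OCCO2)[S:2][O:7][CH2:5][C@@H:6]1C(F)(F)F`. As drawn, from left to right, this step is a 1,3-dipolar cycloaddition of a sulfine (a thiocarbonyl oxide) to an alkene.

The sulfine `C/[C:4](=[S+:2]\[O-:7])C1OCCO1` is built around C4, which bears no hydrogen and is double-bonded to S2. S2 carries a formal positive charge and is joined to O7, which carries a formal negative charge. The dioxolane ring has five members, two of them oxygens, and is attached to C4 through the carbon that lies between those oxygens; these two oxygens take no part in the bond changes. The alkene `[CH2:5]=[CH:6]C(F)(F)F` has C6 and C5 as the two carbons of its double bond: C6 carries one hydrogen and the trifluoromethyl group, and C5 is a methylene end.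

Two bonds form. C4-C6 joins the sulfine carbon to the alkene carbon that bears the trifluoromethyl group, and O7-C5 joins the sulfine oxygen to the methylene end. C4-S2 drops to a single bond, and C6-C5 drops to a single bond. The product `C[C@@:4]1(C2OCCO2)[S:2][O:7][CH2:5][C@@H:6]1C(F)(F)F` holds a new five-membered ring, in which S2 and O7 stand side by side and the drawn formal charges are gone. C4 now bears the methyl group and the dioxolane ring beside its two ring bonds, and C6 keeps its hydrogen and the trifluoromethyl group; both carbons are drawn as stereocentres. At the saddle point of the calculation, the reacting atoms form a ring of five atoms, and the transition state is endo.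

Electronic energies in the gas phase, barriers from the separated molecules; both levels on geometries from B3LYP-D3(BJ)/def2-SVP. The barrier of this step: 20.7 kcal/mol at B3LYP/def2-SVP; 10.8 kcal/mol at B3LYP-D3(BJ)/def2-SVP; the move, -9.9 kcal/mol. For that change the class's median is -10.3 kcal/mol over 423 steps computed alike; eight of ten lie between -12.4 kcal/mol and -8.1 kcal/mol; this step lies inside that span. In eight of ten or more of these steps the class's median, added to the barrier at B3LYP/def2-SVP, gave the barrier at B3LYP-D3(BJ)/def2-SVP to within 2.2 kcal/mol: on a next step of the class computed alike allow for that much. On this step itself 20.7 kcal/mol with the median added gives 10.4 kcal/mol, 0.4 kcal/mol from the 10.8 kcal/mol at B3LYP-D3(BJ)/def2-SVP: within that allowance. Oxidised sulfur needs a larger basis than def2-SVP. With the geometries unchanged, a better level, ωB97M-V/def2-TZVP, gives this step a barrier of 22.7 kcal/mol.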